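`[CH2:8]=[N+:9]=[N-:1].CN(C)[CH:2]=[CH2:4]`

What happens when diazomethane meets this enamine, and how far does the barrier of the step depend on the kind of calculation behind it?

Let us begin with the drawing, where a dimethylamino group sits on C2, one of the two alkene carbons, and the reacting carbons C4 and C8 carry only hydrogens beyond their bonds to the heavy atoms: `[CH2:8]=[N+:9]=[N-:1].CN(C)[CH:2]=[CH2:4]>>CN(C)[C@H:2]1[CH2:8][N:9]=[N:1][CH2:4]1`. The step drawn here, read from left to right, is a 1,3-dipolar cycloaddition of a diazo compound to an alkene.

Take the two molecules in turn. Diazomethane, `[CH2:8]=[N+:9]=[N-:1]`, is a chain of three heavy atoms in the order C8, N9, N1. C8 carries two hydrogens and is joined to N9 by a double bond. N9 carries a formal positive charge, and N1, at the other end of the chain, carries a formal negative charge and bears no substituent. The enamine, `[CH2:4]=[CH:2]N(C)C`, has its double bond between C2 and C4. C2 carries one hydrogen and the dimethylamino group, whose nitrogen bears two methyl groups, while C4 is a methylene end with two hydrogens.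

Now the bonds. The C8-C2 bond forms between the diazo carbon and the carbon bearing the dimethylamino group. The N1-C4 bond forms between the end nitrogen and the methylene end of the alkene. C8-N9 drops to a single bond, and C2-C4 drops to a single bond. N9-N1 is drawn as a double bond on both sides of the arrow.

The product, `CN(C)[CH:2]1[CH2:8][N:9]=[N:1][CH2:4]1`, carries no formal charges. What is new in it is a five-membered ring closed through C8-C2 and N1-C4, and C2 now bears the dimethylamino group and one hydrogen as a tetrahedral carbon, though not a stereocentre, since only the labels tell its two ring arms apart.

The geometries come from B3LYP-D3(BJ)/def2-SVP; the barriers, electronic energies in the gas phase, count from the separated molecules. -1.2 kcal/mol: by so much this step's barrier moves from M06-2X/def2-TZVP, 23.1 kcal/mol, to ωB97M-V/def2-TZVP, 21.9 kcal/mol. Eight of ten of the 633 steps of its class computed alike show a move between -2.0 kcal/mol and -0.9 kcal/mol, with a median of -1.5 kcal/mol: this step lies inside that span. What to allow for on a next step of this class computed alike: 0.6 kcal/mol around the barrier at M06-2X/def2-TZVP with the class's median added, as in eight of ten or more of these steps. For this step too the sum came within the allowance: 21.6 kcal/mol, 0.3 kcal/mol from its barrier at ωB97M-V/def2-TZVP.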